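On seeing the two structures, the forecaster thought of a cycloaddition in which both new sigma bonds would form at one transition state. What can be read off the drawing without any calculation? The reaction is `C=CC[N+:5](=[CH2:7])[O-:3].CC[C:9]#[C:4]C>>C=CC[N:5]1[CH2:7][C:4](C)=[C:9](CC)[O:3]1`, and partner A is `C=CC[N+:5](=[CH2:7])[O-:3]`, which bears O3, N5 and C7, and partner B is `C[C:4]#[C:9]CC`, which bears C4 and C9. C7 is a methylene end that carries nothing but hydrogen. N5 carries an allyl group, and that group appears unchanged in the product. C4 bears a methyl group and C9 an ethyl group. C7-C4 forms and O3-C9 forms, and the product is a ring of five atoms.

How high would the climb be? The forecaster reasoned that the linear triple bond would have to bend. It reasoned also that the alkyl groups would give only weak donation and no conjugation. The forecaster therefore expected a barrier somewhat above that of a plain alkene case. It thought that counting from the complex would push the value up slightly.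

How long would the two forming bonds be? The forecaster expected the bond to the methylene carbon to be the more advanced of the two, because it pictured that end as more reactive and more open. The bond to oxygen was expected to be the longer one at the saddle point.

Where on the path would the saddle point lie? The forecaster reasoned that two pi bonds would be traded for two sigma bonds, so that energy should be released. It expected the alkyne to be only partly bent and both new bonds to be still long, and it guessed an early transition state.

What has to be known first is the course of the path itself. In the calculation, the path has a single stage, and the reacting atoms form a ring of five atoms at the saddle point.

Next the geometry, one bond at a time. The optimised saddle point has C7-C4 measuring 2.18 Å at the transition state. The forecast of 2.20 Å for C7-C4 was 0.02 Å too long, which counts as a hit. For scale, the same contact ends as C7-C4 measuring 1.52 Å at the product end of the path. The other contact is found as O3-C9 measuring 2.17 Å at the transition state. On that distance, the forecast of 2.32 Å for O3-C9 was 0.15 Å too long, which counts as a hit. At the end of the path it stands as O3-C9 measuring 1.38 Å at the product end of the path.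

A length alone does not say how much bonding there is, and a second measure is needed. A word on definitions: charges are IAO charges and bond orders are Wiberg bond orders in the IAO basis, at B3LYP-D3(BJ)/def2-SVP. By that measure C7-C4 stands at 34% of its change in bond order at the transition state, and O3-C9 stands at 27% of its change in bond order. For the pair, on average the two forming bonds stand at 31% of their change in bond order. The bonds inside the partners can be asked about as well: the saddle point shows C4-C9 with a bond order of 2.43, C7-N5 with a bond order of 1.39 and N5-O3 with a bond order of 1.23. Does charge pass between the molecules? The computed answer is a net charge of 0.00 e on partner A at the transition state. As to the place of the saddle point on the path, the blind forecast that the transition state would be early holds: this is an early transition state.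

What remains is the energy, and a number means nothing until its convention is fixed. Here barriers are counted from the complex of the two partners; unless something else is named they are given in electronic energy, in the gas phase, at ωB97X-D/def2-TZVP//B3LYP-D3(BJ)/def2-SVP. The ends of the path are separated by a -40.9 kcal/mol reaction energy in electronic energy between the minima at the two ends of the path at ωB97X-D/def2-TZVP//B3LYP-D3(BJ)/def2-SVP in the gas phase. How much does the climb depend on the method? One functional gives a 19.3 kcal/mol barrier in electronic energy above the complex of the two partners at B3LYP-D3(BJ)/def2-TZVP//B3LYP-D3(BJ)/def2-SVP in the gas phase. Another gives a 19.8 kcal/mol barrier in electronic energy above the complex of the two partners at ωB97M-V/def2-TZVP//B3LYP-D3(BJ)/def2-SVP in the gas phase. The value to be judged is a 22.0 kcal/mol barrier in electronic energy above the complex of the two partners at ωB97X-D/def2-TZVP//B3LYP-D3(BJ)/def2-SVP in the gas phase. The blind forecast of 21.0 kcal/mol for the barrier in electronic energy above the complex of the two partners at ωB97X-D/def2-TZVP//B3LYP-D3(BJ)/def2-SVP in the gas phase was 1.0 kcal/mol too low, which counts as a hit.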